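Which bonds change in this step, and what correction does its reaction energy take?

Start from the reaction as drawn: `COC(=O)[C:3](=[CH2:6])/[CH:5]=[CH:9]/COC/[CH:4]=[CH:8]/C>>COC(=O)[C:3]1=[CH:5][C@@H:9]2COC[C@H:4]2[C@H:8](C)[CH2:6]1`. The step drawn here, read from left to right, is an intramolecular Diels-Alder reaction.

Look at what sits on the reacting atoms. C3 carries the methyl ester group, and C6, its partner in a double bond, is a methylene end. C5 and C9 share a second double bond, and C5 is bonded to C3 by a single bond. C9 carries a methylene group that leads through an ether oxygen and a further methylene group to C4. C4 and C8 share the third double bond, and C8 carries a methyl group.

The reactant is an open chain: C6-C3 and C5-C9 make up the conjugated diene, and C4-C8 is the separate alkene at the other end of the ether link.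

The product is a bicycle, a six-membered all-carbon ring fused to a five-membered ring that holds the ether oxygen. Two bonds are new on the product side, C6-C8 and C9-C4, and C9-C4 is the bond that the two rings share. C6-C3, C5-C9 and C8-C4 each drop to a single bond, and C3-C5 rises to a double bond. C9, C4 and C8 are drawn as stereocentres in the product.

In this class one molecule becomes another; the geometries, the harmonic frequencies and the energies all come from one level, B3LYP-D3(BJ)/def2-SVP in the gas phase; the two reaction energies told here are taken between the reactant and the product, each at its lowest located minimum, as the product side's energy less the reactant side's. A correction of +4.1 kcal/mol leads from this step's reaction energy of -35.1 kcal/mol in electronic energy to -31.0 kcal/mol with zero-point energy. The correction is a change in zero-point energy, the energy that every vibration keeps even at absolute zero: no molecule is gained or lost here, so the correction reflects stiffer or softer vibrations, not more or fewer of them. Class aside, over 14,077 computed steps in which one molecule becomes another, none larger than 26 non-hydrogen atoms, the correction has a median of 0.0 kcal/mol, and four in five lie between -0.9 kcal/mol and +1.8 kcal/mol; for any such step of a class not counted here the electronic reaction energy stands as the estimate; margin 1.8 kcal/mol. Within the class, over 360 counted steps, the correction has its median at +4.1 kcal/mol; +3.6 kcal/mol to +4.6 kcal/mol holds four of five; the step told here stands inside that range. For a further step of the class: add 4.1 kcal/mol to its electronic reaction energy to obtain the one with zero-point energy; margin 0.5 kcal/mol (how far that range reaches from its median); what the margin covers is the correction's spread, not the error of a reaction energy. Worked on this step, the rule by the count of molecules keeps -35.1 kcal/mol; computed: -31.0 kcal/mol; 4.1 kcal/mol apart, outside the count's margin of 1.8 kcal/mol. The class's rule on this step: -35.1 kcal/mol plus 4.1 kcal/mol gives -31.0 kcal/mol, which is the computed value to the tenth; on this step the class's rule is the closer of the two.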